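The step as drawn is `C[C@@:9]1(Oc2ccccc2)[CH:7]=[CH:4][C:1]1=O>>C/[C:9](Oc1ccccc1)=[CH:7]/[CH:4]=[C:1]=O`. What sits on the reacting atoms? C9 carries a methyl group and a phenoxy group, C1 carries the carbonyl oxygen, and C4 and C7 each carry one hydrogen. The ring as drawn has four atoms: C1, C4, C7 and C9. As drawn, from left to right, this step is an electrocyclic ring opening of a cyclobutenone to a vinylketene.

On the right of the arrow the ring is gone. C1-C9 breaks. C4-C7 drops to a single bond. C1-C4 rises to a double bond, and C7-C9 rises to a double bond. The methyl group and the phenoxy group stay on C9.

Any barrier for this change is a barrier at some level, so two things have to be known before a number is trusted: where the structures came from, and where the energies came from. The saddle point and the minima on both sides were optimised at B3LYP-D3(BJ)/def2-SVP in the gas phase. Every other level named below is a single point on those geometries. What does each of those levels do to the barrier? How high is the barrier at each of them? And what becomes of the reaction energy? Unless something else is named, an energy here is an electronic energy at B3LYP-D3(BJ)/def2-SVP in the gas phase and a barrier is counted from the reactant at its lowest located minimum.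

Start with the level of the geometry itself: what does its dispersion term do? At B3LYP-D3(BJ)/def2-SVP, in electronic energy, the D3(BJ) dispersion term lowers the barrier, counted from the reactant at its lowest located minimum, by 1.1 kcal/mol. The next level to ask about carries another functional. With B3LYP-D3(BJ)/def2-SVP as the reference, M06-2X/6-311+G(d,p)//B3LYP-D3(BJ)/def2-SVP gives a barrier, counted from the reactant at its lowest located minimum, that is 3.0 kcal/mol higher, in electronic energy in the gas phase. What is the shift with that functional kept and the basis set changed? With B3LYP-D3(BJ)/def2-SVP as the reference, M06-2X/def2-TZVP//B3LYP-D3(BJ)/def2-SVP gives a barrier, counted from the reactant at its lowest located minimum, that is 2.9 kcal/mol higher, in electronic energy in the gas phase. One functional remains to be asked about. With B3LYP-D3(BJ)/def2-SVP as the reference, ωB97M-V/def2-TZVP//B3LYP-D3(BJ)/def2-SVP gives a barrier, counted from the reactant at its lowest located minimum, that is 3.8 kcal/mol higher, in electronic energy in the gas phase.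

A shift leaves the height itself open. What are the barriers, level by level? In the calculation, the barrier in electronic energy above the reactant at its lowest located minimum in the gas phase, always with the saddle point and the minima on both sides as optimised at B3LYP-D3(BJ)/def2-SVP, comes to 33.4 kcal/mol at B3LYP-D3(BJ)/def2-SVP, 34.5 kcal/mol at B3LYP/def2-SVP, 36.4 kcal/mol at M06-2X/6-311+G(d,p), 36.3 kcal/mol at M06-2X/def2-TZVP and 37.2 kcal/mol at ωB97M-V/def2-TZVP.

One question is left: where does the product lie against the reactant at each level? The geometry's own level comes first, with a reaction energy of -10.7 kcal/mol at B3LYP-D3(BJ)/def2-SVP in the gas phase, in electronic energy, between the reactant and the product, each at its lowest located minimum. Beside it stands a reaction energy of -10.8 kcal/mol at B3LYP/def2-SVP//B3LYP-D3(BJ)/def2-SVP in the gas phase, in electronic energy, between the reactant and the product, each at its lowest located minimum. The next entry is a reaction energy of -8.7 kcal/mol at M06-2X/6-311+G(d,p)//B3LYP-D3(BJ)/def2-SVP in the gas phase, in electronic energy, between the reactant and the product, each at its lowest located minimum. Then comes a reaction energy of -9.8 kcal/mol at M06-2X/def2-TZVP//B3LYP-D3(BJ)/def2-SVP in the gas phase, in electronic energy, between the reactant and the product, each at its lowest located minimum. The last entry is a reaction energy of -7.2 kcal/mol at ωB97M-V/def2-TZVP//B3LYP-D3(BJ)/def2-SVP in the gas phase, in electronic energy, between the reactant and the product, each at its lowest located minimum.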